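Note to self, the reacting atoms as drawn in `[Cl:4][C:5][Cl:1].CC(=O)OCC[C:3]#[CH:9]>>CC(=O)OCC[C:3]1=[CH:9][C@@:5]1([Cl:4])[Cl:1]`: C5 carries Cl4 and Cl1 and nothing else, C9 is the alkyne end with one hydrogen, and C3, the inner alkyne carbon, carries a two-carbon chain that ends at the oxygen of an acetate ester.

As drawn, from left to right, this step is an addition of a singlet carbene to an alkyne (a cyclopropene forms).

The left side has two molecules. `[Cl:4][C:5][Cl:1]` is dichlorocarbene: one carbon, C5, with two bonds, both to chlorine. `[CH:9]#[C:3]CCOC(C)=O` is a terminal alkyne, with C3 and C9 joined by a triple bond and two methylene groups between C3 and the ester oxygen. The right side has one molecule, `CC(=O)OCC[C:3]1=[CH:9][C:5]1([Cl:4])[Cl:1]`, a cyclopropene carrying the ester chain. Its ring has three members. C5-C9 and C5-C3 are the two new bonds, and nothing is drawn as broken. C9-C3 is drawn triple in the alkyne and double in the product. In the product, C5 has four single bonds: to C9, C3, Cl4 and Cl1.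

Electronic energies in the gas phase are used throughout; the two levels differ in how the energy is computed, not in the structures: the geometries are those of B3LYP-D3(BJ)/def2-SVP; reaction energies are differences between the separate, relaxed molecules of the two sides.

At B3LYP/def2-SVP this step's reaction energy is -67.0 kcal/mol; at B3LYP-D3(BJ)/def2-SVP it is -75.0 kcal/mol: a shift of -8.0 kcal/mol.

Within the class, over 239 counted steps, the shift has its median at -4.7 kcal/mol; -7.8 kcal/mol to -3.3 kcal/mol holds eight of ten; this step is among those counted and lies under that span.

Given a further step of the class, the class's rule gives that step's reaction energy at B3LYP-D3(BJ)/def2-SVP as the one at B3LYP/def2-SVP less 4.7 kcal/mol, allowing 3.1 kcal/mol, as far as that span reaches from the median; the margin tells how well the one level can stand in for the other in this class, not how accurate either is.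

On this step: -67.0 kcal/mol less 4.7 kcal/mol gives -71.7 kcal/mol; the calculation at B3LYP-D3(BJ)/def2-SVP has -75.0 kcal/mol, a gap of 3.3 kcal/mol, outside the margin. This step's reaction energy is better taken from ωB97M-V/def2-TZVP, which on the same geometries gives -68.0 kcal/mol.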